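What sits on the reacting atoms? Take the step as drawn: `N#Cc1cccc([N+:1]#[C-:6])c1.C[c:2]1[n:3][n:4][c:8](C)[n:11][n:10]1>>C[C@@:2]12/[C:6](=[N:1]\c3cccc(C#N)c3)[C@@:8](C)([N:4]=[N:3]1)[N:11]=[N:10]2`. C6, the terminal carbon of the isocyanide, has N1 as its one neighbour, and N1 carries a benzene ring with a cyano group meta to it. C2 and C8 stand opposite each other in the six-membered tetrazine ring. Each bears a methyl group and has two ring nitrogens beside it: N3 and N10 at C2, N4 and N11 at C8. The drawn product has C6-C2 and C6-C8 as new bonds, so C6 is bonded to both ring carbons and keeps N1 by a double bond. N4-N3 and N10-N11 rise to double bonds.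

As drawn, from left to right, this step is a [4+1] cycloaddition of an isocyanide to a 1,2,4,5-tetrazine.

The saddle point and the minima on both sides were optimised at B3LYP-D3(BJ)/def2-SVP, and every other level here is a single point on those geometries. Three things have to be known before anyone quotes a number for this step. What does the barrier come to at each level? What is the reaction energy at each? And how far does each barrier lie from the one at the geometry's own level?

What follows is electronic energy at B3LYP-D3(BJ)/def2-SVP in the gas phase wherever nothing else is named, with each barrier counted from the separated molecules. For the saddle point, the calculation finds a barrier of 14.2 kcal/mol in electronic energy above the separated molecules at B3LYP-D3(BJ)/def2-SVP in the gas phase. Single points on the same geometries give a barrier of 19.6 kcal/mol in electronic energy above the separated molecules at B3LYP/def2-SVP//B3LYP-D3(BJ)/def2-SVP in the gas phase. Another single point brings a barrier of 16.6 kcal/mol in electronic energy above the separated molecules at ωB97X-D/def2-SVP//B3LYP-D3(BJ)/def2-SVP in the gas phase. Next comes a barrier of 18.3 kcal/mol in electronic energy above the separated molecules at ωB97M-V/def2-TZVP//B3LYP-D3(BJ)/def2-SVP in the gas phase. Then there is a barrier of 16.4 kcal/mol in electronic energy above the separated molecules at M06-2X/6-311+G(d,p)//B3LYP-D3(BJ)/def2-SVP in the gas phase.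

What of the product side, taken in the same order of levels? The geometry's own level has a -8.5 kcal/mol reaction energy in electronic energy between the separate, relaxed molecules of the two sides at B3LYP-D3(BJ)/def2-SVP in the gas phase. The first single point brings a -0.2 kcal/mol reaction energy in electronic energy between the separate, relaxed molecules of the two sides at B3LYP/def2-SVP//B3LYP-D3(BJ)/def2-SVP in the gas phase. Next stands a -11.9 kcal/mol reaction energy in electronic energy between the separate, relaxed molecules of the two sides at ωB97X-D/def2-SVP//B3LYP-D3(BJ)/def2-SVP in the gas phase. Then comes a -10.1 kcal/mol reaction energy in electronic energy between the separate, relaxed molecules of the two sides at ωB97M-V/def2-TZVP//B3LYP-D3(BJ)/def2-SVP in the gas phase. The remaining single point has a -8.4 kcal/mol reaction energy in electronic energy between the separate, relaxed molecules of the two sides at M06-2X/6-311+G(d,p)//B3LYP-D3(BJ)/def2-SVP in the gas phase.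

That leaves the third question, and a sceptic wants each gap stated on its own, barrier by barrier. Going from B3LYP-D3(BJ)/def2-SVP to B3LYP/def2-SVP//B3LYP-D3(BJ)/def2-SVP, in electronic energy in the gas phase, raises the barrier, counted from the separated molecules, by 5.4 kcal/mol. Next, going from B3LYP-D3(BJ)/def2-SVP to ωB97X-D/def2-SVP//B3LYP-D3(BJ)/def2-SVP, in electronic energy in the gas phase, raises the barrier, counted from the separated molecules, by 2.4 kcal/mol. Then, going from B3LYP-D3(BJ)/def2-SVP to ωB97M-V/def2-TZVP//B3LYP-D3(BJ)/def2-SVP, in electronic energy in the gas phase, raises the barrier, counted from the separated molecules, by 4.1 kcal/mol. Last, going from B3LYP-D3(BJ)/def2-SVP to M06-2X/6-311+G(d,p)//B3LYP-D3(BJ)/def2-SVP, in electronic energy in the gas phase, raises the barrier, counted from the separated molecules, by 2.2 kcal/mol.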